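What stands on the reacting atoms, as drawn in `FC(F)(F)c1ccc([C@H:1]([CH3:5])[O:8][CH:3]=[O:7])cc1>>FC(F)(F)c1ccc([CH:1]=[CH2:5])cc1.[O:8]=[CH:3][OH:7]`? C1 carries one hydrogen, an aryl ring, the methyl carbon C5 and the ester oxygen O8. That ring bears a trifluoromethyl group para to C1. C5 carries three hydrogens, among them H5. O8 is joined to the formyl carbon C3, which holds one hydrogen and the carbonyl oxygen O7.

As drawn, from left to right, this step is an ester pyrolysis (syn elimination of an acid from a carboxylic or carbonic ester).

What are the molecules on the two sides? The left side holds one molecule, `[CH3:5][C@H:1]([O:8][CH:3]=[O:7])c1ccc(C(F)(F)F)cc1`, a formate ester. The right side holds two: `[CH2:5]=[CH:1]c1ccc(C(F)(F)F)cc1`, a styrene whose vinyl group is made up of C1 and C5, and `O=CO`, formic acid.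

Which bonds are gone on the product side? Two of them: C1-O8 breaks, which parts the ester oxygen from C1, and H5-C5 breaks, with H5 passing from C5 to O7.

Which bond is new? One: H5-O7 forms.

What happens between the atoms that stay joined? C5-C1 rises to a double bond. O8-C3 rises to a double bond, and C3-O7 drops to a single bond. O8, the single-bonded ester oxygen on the left, is the carbonyl oxygen of the acid on the right, and O7 is its hydroxyl oxygen.

What becomes of the two carbons of the new alkene? C5 ends as a methylene end with two hydrogens. C1 is drawn as a stereocentre in the ester, and that centre is gone in the alkene.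

Only the level of the energy changes: the geometries are those of B3LYP-D3(BJ)/def2-SVP; the energies are electronic, in the gas phase; a reaction energy is the difference between the separate, relaxed molecules of the two sides.

The reaction energy of this step is 19.0 kcal/mol at B3LYP-D3(BJ)/def2-SVP, 14.4 kcal/mol at B3LYP-D3(BJ)/def2-TZVP: the reaction energy shifts by -4.6 kcal/mol.

For this class (220 counted steps), the median shift is -5.3 kcal/mol, with eight of ten between -6.3 kcal/mol and -4.7 kcal/mol; this step, one of those counted, lies over that span.

For a further step of this class, the reaction energy at B3LYP-D3(BJ)/def2-TZVP is estimated as the one at B3LYP-D3(BJ)/def2-SVP less 5.3 kcal/mol, give or take 1.0 kcal/mol, as far as that span reaches from the median; that margin is on the change of level alone.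

Worked on this step, 19.0 kcal/mol less 5.3 kcal/mol makes 13.7 kcal/mol, where B3LYP-D3(BJ)/def2-TZVP gives 14.4 kcal/mol, a gap of 0.7 kcal/mol, inside the margin; since the margin is the span's longer side, a step beyond the end nearer the median can still lie inside it.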